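What could the forecaster see, and what not? It saw the reactant `C/[CH:4]=[C:7](/C)[C@@H:3](C)[CH:2]=O`, the product `C[C@@H:4]([CH:2]=O)/[C:7](C)=[CH:3]/C`, the list of bonds that change, and the method to be used. It saw no energy, no length and no bond order.

The drawn structures say this much. The formyl carbon C2 is attached to C3 in the reactant and to C4 in the product. C3-C2 breaks and C2-C4 forms. C7 lies between C3 and C4 and carries a methyl group. C7-C4 drops to a single bond, and C3-C7 rises to a double bond. The reacting atoms C2, C3, C7 and C4 make a ring of four atoms at the transition state.

What would such a shift cost? The forecaster reasoned that a thermal migration of a carbon group across a three-carbon unit through a four-centre arrangement should be electronically disfavoured. It thought that the carbonyl carbon could not easily invert during the move. The forecaster argued that the carbonyl group might take up some electron density, and that the methyl groups should stabilise the developing three-carbon fragment. Even with this help, the barrier was expected to lie above that of six-centre shifts.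

Where would the saddle point lie? The forecaster judged that the two ends of the path should have almost equal energies, since both would be aldehydes of the same constitution with the substituents permuted. From this it inferred that the transition state should be central. Both changing carbon-carbon bonds were expected to be stretched beyond a normal single bond, to almost equal lengths.

Now the calculation, starting with geometry. What is the unstretched length of the bond that has to go? The optimised reactant has C3-C2 measuring 1.52 Å at the reactant end of the path. How long is it at the saddle point? There the structure shows C3-C2 measuring 2.04 Å at the transition state. On this breaking bond, the forecast of 2.14 Å for C3-C2 was 0.10 Å too long, which counts as a hit. The new bond comes next: the same structure has C2-C4 measuring 2.04 Å. The forecast of 2.18 Å for C2-C4 was 0.14 Å too long, which counts as a hit.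

Lengths alone do not tell how much bonding is left, and a measure has to be fixed for that: the bond orders are of Wiberg's kind, in the IAO basis and the charges are IAO charges, at B3LYP-D3(BJ)/def2-SVP. The two bonds to C2 carry a bond order of 0.45 for C2-C4 at the transition state and a bond order of 0.44 for C3-C2. Along the three-carbon unit the calculation finds a bond order of 1.27 for C3-C7 and a bond order of 1.24 for C7-C4. How far along the change is that? On average the two forming and breaking bonds stand at 50% of their change in bond order. As to the position of the saddle point, the blind forecast that the transition state would be central holds: the transition state is central.

What remains is the height, and a convention is needed before any energy: barriers are counted from the minimum at the reactant end of the path; unless something else is named they are given in electronic energy, in the gas phase, at ωB97M-V/def2-TZVP//B3LYP-D3(BJ)/def2-SVP. The two ends of the path are separated by a reaction energy of -1.2 kcal/mol in electronic energy between the minima at the two ends of the path at ωB97M-V/def2-TZVP//B3LYP-D3(BJ)/def2-SVP in the gas phase. The climb to the four-membered arrangement is a barrier in electronic energy above the minimum at the reactant end of the path at ωB97M-V/def2-TZVP//B3LYP-D3(BJ)/def2-SVP in the gas phase that comes to 58.9 kcal/mol. For this quantity, the blind forecast of 42.0 kcal/mol for the barrier in electronic energy above the minimum at the reactant end of the path at ωB97M-V/def2-TZVP//B3LYP-D3(BJ)/def2-SVP in the gas phase was 16.9 kcal/mol too low.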